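Two bonds must be made, and neither starting molecule has to lose a bond outright. In `COC(=O)C[C:9]#[N+:4][S-:5]`, C9 and S5 flank N4, and each of them has to bond to one of the two carbons of the triple bond in `CC(C)(C)[C:7]#[CH:8]`. C9-N4 and C7-C8 are both drawn as triple bonds at the start, and both end up as bonds of the new ring.

The two carbons of that triple bond are distinct: C7 carries the tert-butyl group and C8 carries the hydrogen. This opens a fork. On the substituted carbon at carbon path, C9-C7 forms and S5-C8 forms, and the reaction reads `COC(=O)C[C:9]#[N+:4][S-:5].CC(C)(C)[C:7]#[CH:8]>>COC(=O)C[c:9]1[n:4][s:5][cH:8][c:7]1C(C)(C)C`. On the substituted carbon at sulfur path, C9-C8 forms and S5-C7 forms, and the reaction reads `COC(=O)C[C:9]#[N+:4][S-:5].CC(C)(C)[C:7]#[CH:8]>>COC(=O)C[c:9]1[n:4][s:5][c:7](C(C)(C)C)[cH:8]1`. The two products, `COC(=O)Cc1nscc1C(C)(C)C` and `COC(=O)Cc1cc(C(C)(C)C)sn1`, each hold a five-membered ring and differ in the place of the tert-butyl group. How far have the new bonds come at each transition state, how high does each barrier stand, and what sets the two transition states apart?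

The new bonds come first, and following them takes a common measure: the bond orders are of Wiberg's kind, in the IAO basis and the charges are IAO charges, at B3LYP-D3(BJ)/def2-SVP.

Take the substituted carbon at carbon path, where the tert-butyl carbon meets the carbon of the starting chain. In the calculation, C9-C7 has covered 18% of the way to its product bond order at the transition state of the substituted carbon at carbon path, and S5-C8 has covered 21% of the way to its product bond order. Does either new bond stand in front of the other here? S5-C8 and C9-C7 are about equally far along at the transition state of the substituted carbon at carbon path.

Now the substituted carbon at sulfur path, with the partners of the two alkyne carbons exchanged. The optimised structure has this picture of its new bonds: C9-C8 has covered 20% of the way to its product bond order at the transition state of the substituted carbon at sulfur path, and S5-C7 has covered 14% of the way to its product bond order.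

Where do the two saddle points lie on the way from the starting molecules to the rings? The transition state is early in both paths.

How high are the two barriers? Energies enter here, and their convention is this: unless something else is named, an energy here is an electronic energy at ωB97M-V/def2-TZVP on geometries from B3LYP-D3(BJ)/def2-SVP in the gas phase, and a barrier is counted from the separated molecules. From that common zero, going from the substituted carbon at carbon path to the substituted carbon at sulfur path lowers the barrier in electronic energy above the separated molecules at ωB97M-V/def2-TZVP//B3LYP-D3(BJ)/def2-SVP in the gas phase by 4.8 kcal/mol, from 14.8 kcal/mol to 10.0 kcal/mol. Set side by side, the substituted carbon at sulfur path is favoured over the substituted carbon at carbon path, of the paths computed.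

The geometry optimisations carry barriers of their own, and in the calculation the barrier in electronic energy above the separated molecules at B3LYP-D3(BJ)/def2-SVP in the gas phase on the substituted carbon at sulfur path, 4.1 kcal/mol, is lower than that on the substituted carbon at carbon path, 10.3 kcal/mol.

And the two products, set against the starting molecules? Computed for the whole reaction, the reaction energy in electronic energy between the separate, relaxed molecules of the two sides at ωB97M-V/def2-TZVP//B3LYP-D3(BJ)/def2-SVP in the gas phase on the substituted carbon at sulfur path, -89.0 kcal/mol, is lower than that on the substituted carbon at carbon path, -86.1 kcal/mol.

What differs at the two transition states themselves? The charges come next, atom by atom, beginning with the carbons of the former triple bond. One transition state shows C7 with a charge of -0.09 e at the transition state of the substituted carbon at carbon path, beside C8 with a charge of -0.22 e. The other shows C7 with a charge of 0.00 e at the transition state of the substituted carbon at sulfur path, beside C8 with a charge of -0.28 e.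

The carbon of the starting chain is the next atom to ask about: the charge on C9 at the transition state of the substituted carbon at carbon path, 0.09 e, is more negative than that at the transition state of the substituted carbon at sulfur path, 0.12 e.

Sulfur remains: the charge on S5 at the transition state of the substituted carbon at carbon path, 0.05 e, is more positive than that at the transition state of the substituted carbon at sulfur path, -0.04 e.

Does the charge on S5 at the transition state go along with the barrier?

In this pair the lower barrier in electronic energy above the separated molecules at ωB97M-V/def2-TZVP//B3LYP-D3(BJ)/def2-SVP in the gas phase goes with the more negative charge on S5 at the transition state.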